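`C1CCC(/[CH:8]=[CH:6]\[CH2:5][O:3][C:4]#[N:1])C1>>C1CCC([C@@H:8]([N:1]=[C:4]=[O:3])[CH:6]=[CH2:5])C1`

`CC(=O)O/[CH:8]=[CH:6]\[CH2:5][O:3][C:4]#[N:1]>>CC(=O)O[C@H:8]([CH:6]=[CH2:5])[N:1]=[C:4]=[O:3]`

The two reactions drawn here belong to one class: read from left to right, each is a [3,3]-sigmatropic rearrangement of an allylic cyanate or thiocyanate to an isocyanate or isothiocyanate.

One group is swapped between the two structures: the cyclopentyl member has a cyclopentyl ring on C8, and the acetoxy member has an acetoxy group there, attached through its single-bonded oxygen. The rest of the reactant is the same chain in both. C5 is a methylene carbon bonded to C6 and to O3. C6 and C8 share the carbon-carbon double bond. O3 carries the cyano carbon C4, and C4 is triply bonded to N1, so each reactant is an allylic cyanate. The bond changes are the same in both members. The N1-C8 bond forms and the O3-C5 bond breaks. C6-C8 drops to a single bond, while C5-C6 and C4-O3 each rise to a double bond. N1-C4, a triple bond in the reactant, is a double bond in the product. The reacting atoms N1, C4, O3, C5, C6 and C8 form a ring of six atoms. The swapped group sits directly on a reacting atom: C8 is the carbon that takes on the new bond to N1. Each product is an isocyanate, with C8 bearing N1, a hydrogen, the swapped group and a vinyl group made up of C6 and C5.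

For either member a barrier is the height above the reactant at its lowest located minimum; the level B3LYP-D3(BJ)/def2-SVP and the gas phase apply to every barrier here; both kinds of energy rest on the geometries computed at B3LYP-D3(BJ)/def2-SVP, and the harmonic frequencies are computed there too; no lower barrier is named where the two lie within 1.0 kcal/mol; for the free energies every molecule counts as an ideal gas at 1 atm and 298.15 K.

The cyclopentyl member's barrier stands at 15.0 kcal/mol and the acetoxy member's at 14.3 kcal/mol in electronic energy: the two lie 0.7 kcal/mol apart, too close to call.

The cyclopentyl member comes to a barrier of 15.3 kcal/mol in free energy, the acetoxy member to one of 13.3 kcal/mol: the acetoxy member has the lower barrier, by 2.0 kcal/mol.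

The barriers move by +0.3 kcal/mol for the cyclopentyl member and by -1.0 kcal/mol for the acetoxy member between electronic energy and free energy; taken as the acetoxy member's barrier less the cyclopentyl member's, the gap is -0.7 kcal/mol in electronic energy and -2.0 kcal/mol in free energy, a move of 1.3 kcal/mol.

Among 209 counted pairs that 152 reactions of the class form, a barrier's move has a median size of 0.6 kcal/mol, a gap's move one of 0.4 kcal/mol, and eight of ten gaps move by no more than 1.1 kcal/mol; of the 143 pairs whose gap is called in electronic energy, the order in free energy is the same in 127, the reverse in none and too close to call in 16; this pair is among those counted.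

If a further pair of this class is in question, carry the gap over from electronic energy to free energy unchanged and allow 1.1 kcal/mol, which covers eight cases of ten; a barrier by itself moves by 0.6 kcal/mol in the median, more than a gap (0.4 kcal/mol) but less than twice as far; the 1.1 kcal/mol comes from the spread of the gaps' moves and says nothing of the error of the harmonic treatment.

This pair's gap moves by 1.3 kcal/mol, beyond the allowance of 1.1 kcal/mol; too close to call in electronic energy, the pair's order is called in free energy: the acetoxy member has the lower barrier.

How often such an estimate holds was counted on some computed cases of the class; for further cases it may hold less often.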